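The groups on the reacting atoms can be read directly off the drawn step, `[CH:9]#[N+:2][S-:1].CCC[C:7]1=[CH:4]CCC1>>CCC[C@:7]12CCC[C@H:4]1[S:1][N:2]=[CH:9]2`. The step drawn here, read from left to right, is a 1,3-dipolar cycloaddition of a nitrile sulfide to an alkene. In the nitrile sulfide `[CH:9]#[N+:2][S-:1]`, three heavy atoms form an open chain. C9 is the carbon end and carries a single hydrogen, its only substituent. A triple bond joins C9 to N2, which bears the formal positive charge. S1 is the terminal atom on the other side of N2 and bears the formal negative charge. The alkene `CCC[C:7]1=[CH:4]CCC1` is a five-membered carbocycle with its double bond between C7 and C4. C7 carries an unbranched propyl group and a ring methylene, and has no hydrogen. C4 carries one hydrogen and a ring methylene. Three methylene groups in all link C4 back to C7 around the ring. The two ends of the double bond thus differ by the propyl group and the hydrogen. Two bonds form between the molecules. C9-C7 joins the carbon end of the nitrile sulfide to the propyl-bearing alkene carbon, and S1-C4 joins its sulfur end to the alkene carbon that bears hydrogen. In the same step C7-C4 drops to a single bond, and C9-N2, drawn as a triple bond in the reactant, is drawn as a double bond in the product. The sulfur-nitrogen bond is single on both sides of the arrow. The formal charges on N2 and S1 are gone from the product `CCC[C@:7]12CCC[C@H:4]1[S:1][N:2]=[CH:9]2`. The new five-membered ring in it runs through C7, C4, S1, N2 and C9 and shares C7-C4 with the carbocycle. C7 now bears the propyl group and no hydrogen, C4 bears S1 and one hydrogen, and C9 keeps its hydrogen. C7 and C4 are stereocentres as drawn. Both barriers count from the separated molecules, at B3LYP-D3(BJ)/def2-SVP in the gas phase, with geometries and harmonic frequencies of that level; in this class two molecules meet at the saddle point. Added here is the change in zero-point energy, the energy that a molecule's vibrations keep even at absolute zero. This reaction's barrier: 5.1 kcal/mol in electronic energy, 6.3 kcal/mol with zero-point energy; the correction is +1.2 kcal/mol. Over 491 counted reactions of the class: a median of +1.0 kcal/mol, +0.7 kcal/mol to +1.3 kcal/mol for four in five. A margin of 0.3 kcal/mol around the electronic barrier plus 1.0 kcal/mol took in at least four in five of these reactions: keep it for a further reaction. Here: 5.1 kcal/mol plus 1.0 kcal/mol makes 6.1 kcal/mol, against 6.3 kcal/mol computed: 0.2 kcal/mol apart, inside the margin.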